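`CC[N:8]=[N+:9]=[N-:5].N#C[C:4](C#N)=[CH2:7]>>CC[N:8]1[N:9]=[N:5][CH2:7][C:4]1(C#N)C#N`

`N#CC[N:8]=[N+:9]=[N-:5].N#C[C:4](C#N)=[CH2:7]>>N#CC[N:8]1[N:9]=[N:5][CH2:7][C:4]1(C#N)C#N`

The pair shown is made of two reactions of a single class: each time, from left to right as drawn, a 1,3-dipolar cycloaddition of an azide to an alkene.

The ethyl member and the cyanomethyl member share one alkene on the left-hand side: its C4 carries two cyano groups, and its C7 is a methylene end joined to C4 by a double bond. Beside this alkene stands an azide, a chain of three nitrogens with N8 at one end, N9 in the middle and N5 at the other end. On the right-hand side of each reaction stands a single molecule, with a five-membered ring made of N8, N9, N5, C7 and C4. The right-hand side has two bonds that the left-hand side lacks: N8-C4 forms and N5-C7 forms. C4-C7 drops to a single bond, and N8-N9 drops to a single bond. Nothing splits off: each ring product holds every atom of the two molecules on its left. The one group that is changed stands on N8: an ethyl group in the ethyl member, a cyanomethyl group in the cyanomethyl member. It sits directly on N8 on both sides, on the end of the azide chain at the left and on a ring atom at the right. Its carbon bonded to N8 is a methylene carbon in each member, and the change lies on that carbon: a methyl group in the ethyl member, a cyano group in the cyanomethyl member.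

At neither level is a structure relaxed again: reactants and products stand as optimised at B3LYP-D3(BJ)/def2-SVP; the reaction energies compared are electronic ones, for the gas phase; either member's reaction energy is a difference between the separate, relaxed molecules of the two sides: right-hand side less left-hand side; which member has the lower, that is the more negative, reaction energy is said only for differences above 1.0 kcal/mol. The ethyl member has a reaction energy of -20.6 kcal/mol at M06-2X/def2-TZVP, the cyanomethyl member one of -17.2 kcal/mol: a difference of 3.4 kcal/mol, and the ethyl member lies lower. At ωB97M-V/def2-TZVP, -24.1 kcal/mol is computed as the reaction energy of the ethyl member, -20.9 kcal/mol as that of the cyanomethyl member; the ethyl member's reaction energy is the lower of the two, by 3.2 kcal/mol. The difference, the cyanomethyl member's reaction energy less the ethyl member's, is what a formal exchange would cost or give: the cyanomethyl member's reaction forwards together with the ethyl member's backwards. The shifts from M06-2X/def2-TZVP to ωB97M-V/def2-TZVP are -3.5 kcal/mol (the ethyl member) and -3.7 kcal/mol (the cyanomethyl member): the difference goes from +3.4 kcal/mol to +3.2 kcal/mol, a change of 0.2 kcal/mol. The count for this class covers 837 pairs built from 758 reactions: the median sizes are 3.3 kcal/mol for the shift of a reaction energy and 0.2 kcal/mol for the change of a difference; in eight pairs out of ten the change stays at 0.4 kcal/mol or less; a lower member is named at M06-2X/def2-TZVP in 538 pairs; at ωB97M-V/def2-TZVP that member stays lower in 514, gives way in none, and the call is too close in 24; this pair is one of the pairs counted for the class. If a pair is a new one of this class, the difference at ωB97M-V/def2-TZVP can be put equal to the one at M06-2X/def2-TZVP, a rule that is off by 0.4 kcal/mol or less eight times out of ten; the ranking is kept in 514 of 538 ranked pairs; for a single reaction energy the median shift is 3.3 kcal/mol: at least twice a difference's 0.2 kcal/mol; what is measured is the change of level, not the error of either level. This pair's own difference changes by 0.2 kcal/mol between the two settings, within the rule's 0.4 kcal/mol; and the ethyl member keeps the lower reaction energy from M06-2X/def2-TZVP to ωB97M-V/def2-TZVP.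

How often such an estimate holds was counted on some computed cases of the class; for further cases it may hold less often.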